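`Fc1c(F)c(F)c([CH2:7][C:9][Cl:2])c(F)c1F`

A pentafluorophenyl ring, six carbons bearing five fluorines and the side chain, sits on C7, and the neighbouring carbon C9 carries a chlorine: `Fc1c(F)c(F)c([CH2:7][C:9][Cl:2])c(F)c1F>>Fc1c(F)c(F)c(/[CH:7]=[CH:9]\[Cl:2])c(F)c1F`.

The step drawn here, read from left to right, is a 1,2-shift of hydrogen in a singlet carbene.

On the left, C7 is a saturated carbon with four single bonds: one to the ring, one to C9, one to H7 and one to a second hydrogen. C9 is the carbene carbon. It has two bonds, one to C7 and one to Cl2, and it carries no hydrogen. The molecule on the right is an alkene, with C7 and C9 as its two double-bonded carbons. The new bond on the product side is H7-C9, and the bond lost is H7-C7: H7 passes from C7 to its neighbour C9. C7-C9, a single bond on the left, rises to a double bond on the right. In the product, C7 carries the ring and one hydrogen, while C9 carries Cl2 and the former H7. The alkene is drawn with a defined geometry, with the ring on C7 and Cl2 on C9 cis to one another.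

Only the level of the energy changes: the geometries are those of B3LYP-D3(BJ)/def2-SVP; a reaction energy is the difference between the reactant and the product, each at its lowest located minimum; electronic energies in the gas phase are used throughout.

The reaction energy of this step is -60.2 kcal/mol at M06-2X/def2-TZVP, -57.2 kcal/mol at ωB97M-V/def2-TZVP: the reaction energy shifts by +3.0 kcal/mol.

In this class, with 117 steps counted, the same change of level shifts the reaction energy by +2.5 kcal/mol in the median, by +1.8 kcal/mol to +3.1 kcal/mol in eight of ten; among those counted, this step lies inside that span.

On a further step of the class, its reaction energy at M06-2X/def2-TZVP plus 2.5 kcal/mol stands for the one at ωB97M-V/def2-TZVP, usually to within 0.7 kcal/mol, that span's farthest reach from its median; such a margin covers the move from one level to the other and says nothing of the error left at the second.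

Applied to this step, the rule turns -60.2 kcal/mol into -57.7 kcal/mol (plus 2.5 kcal/mol); the calculation at ωB97M-V/def2-TZVP has -57.2 kcal/mol; 0.5 kcal/mol apart, inside the margin.

How often such an estimate holds was counted on some computed cases of the class; for further cases it may hold less often.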